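`CCC[C:8](=[O:4])[CH:5]=[C:1]=[O:10].[CH:9]#[CH:3]>>CCC[c:8]1[o:4][cH:9][cH:3][c:1](=[O:10])[cH:5]1`

`CC(=O)OC[C:8](=[O:4])[CH:5]=[C:1]=[O:10].[CH:9]#[CH:3]>>CC(=O)OC[c:8]1[o:4][cH:9][cH:3][c:1](=[O:10])[cH:5]1`

Each of the two reactions drawn here, read from left to right, is a [4+2] cycloaddition of an alpha-oxoketene with an alkyne to a 4H-pyran-4-one.

The single change between the two structures is the group on C8: the propyl member has a straight propyl chain there, the acetoxymethyl member a methylene carrying an acetate ester through oxygen. The rest of the two drawings is alike. Each alpha-oxoketene has a ketone, C8 double-bonded to O4, joined through the CH carbon C5 to the ketene unit, where C5 is double-bonded to C1 and C1 to O10. The alkyne partner in both members has C9 and C3 joined by a triple bond, with one hydrogen on each. Two bonds form: O4-C9 and C1-C3. None breaks as drawn. O4-C8 drops to a single bond, C5-C1 drops to a single bond, C8-C5 rises to a double bond, and C9-C3 drops to a double bond. C8 takes part in neither new bond. It is bonded to O4, one end of O4-C9, and both O4-C8 and C8-C5 end on it. The changed group therefore sits directly on C8, next to a bond-forming atom. Each product is a six-membered ring of O4, C9, C3, C1, C5 and C8, with O10 as a ketone oxygen on C1 and the changed group still on C8.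

Two barriers that lie 1.0 kcal/mol or less apart count as too close to call; electronic energy and the level B3LYP-D3(BJ)/def2-SVP apply to every barrier here; no structure is optimised anew in the solvent model: the geometries are the gas-phase ones; both members' barriers are counted from the separated molecules.

The propyl member comes to a barrier of 14.3 kcal/mol in the gas phase, the acetoxymethyl member to one of 15.9 kcal/mol; the propyl member's is the lower by 1.6 kcal/mol.

For the propyl member the barrier in a conductor-like polarizable continuum model of acetonitrile is 17.7 kcal/mol, for the acetoxymethyl member it is 18.4 kcal/mol: the two lie 0.7 kcal/mol apart, too close to call.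

With the change of medium the propyl member's barrier moves by +3.4 kcal/mol and the acetoxymethyl member's by +2.5 kcal/mol; the gap, the acetoxymethyl member's barrier less the propyl member's, goes from +1.6 kcal/mol to +0.7 kcal/mol: a move of 0.9 kcal/mol.

Among 301 counted pairs that 218 reactions of the class form, a gap moves by 0.4 kcal/mol in the median where a barrier moves by 2.6 kcal/mol (sizes alone), and by 0.7 kcal/mol or less in eight pairs of ten; of the 196 pairs whose gap is called in the gas phase, the order in the conductor-like model of acetonitrile is the same in 170, the reverse in 2 and too close to call in 24; the count takes in this pair too.

If a further pair of this class is in question, the estimate of the gap in the conductor-like model of acetonitrile is the gap in the gas phase, to within 0.7 kcal/mol in eight cases of ten; against a gap's 0.4 kcal/mol, a barrier's own median move is 2.6 kcal/mol: twice as much or more; none of these numbers says how accurate the continuum model is.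

The gap of this pair moves by 0.9 kcal/mol, which lies beyond the 0.7 kcal/mol that covers eight cases of ten; and the order that is called in the gas phase cannot be called in the conductor-like model of acetonitrile.

How often such an estimate holds was counted on some computed cases of the class; for further cases it may hold less often.

B3LYP-D3(BJ)/def2-SVP puts the gas-phase barriers too low: on the same geometries ωB97M-V/def2-TZVP gives 22.2 kcal/mol for the propyl member and 22.5 kcal/mol for the acetoxymethyl member. By those values the two barriers are too close to rank.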